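`C[O:1][C@:3]1(C)[N:9]=[N:8]1`

Two groups sit directly on C3, the carbon that will react: a methoxy group, joined through O1, and a methyl group. The reaction as drawn is `C[O:1][C@:3]1(C)[N:9]=[N:8]1>>C[O:1][C:3]C.[N:9]#[N:8]`. The step drawn here, read from left to right, is a loss of dinitrogen from a diazirine to a carbene.

The reactant, `C[O:1][C:3]1(C)[N:9]=[N:8]1`, is a small neutral molecule with one ring, and that ring has three atoms: C3, N8 and N9. The two nitrogens carry no group of their own. Each is bonded to C3 and to the other nitrogen, and the link between them is drawn as a double bond. C3 has four single bonds: to N8, to N9, to O1 and to the methyl carbon. No formal charge appears anywhere in the drawing. The second methyl group sits on O1, one atom away from C3, and its bonds take no part in the change.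

Two bonds break, C3-N9 and C3-N8, and both are ring bonds, so the ring opens and both nitrogens part from C3 as one unit. No bond forms between atoms that were unconnected in the reactant. The drawn link N9-N8 survives the step and appears as a triple bond in `N#N`. O1-C3 is drawn as a single bond on both sides of the arrow. The new species `C[C:3][O:1]C` has no ring, and its C3 bears two bonds in place of four: one to O1 and one to the methyl carbon. Of the six heavy atoms on the left, four stay in this carbene and two make up the dinitrogen.

Counted from the reactant at its lowest located minimum; in this class one molecule passes through the saddle point; all at B3LYP-D3(BJ)/def2-SVP in the gas phase, the geometries and harmonic frequencies too. Added here is the change in zero-point energy, the energy that a molecule's vibrations keep even at absolute zero. 27.5 kcal/mol in electronic energy, 25.8 kcal/mol with zero-point energy: a correction of -1.7 kcal/mol. 53 reactions of the class are counted: their median correction is -2.0 kcal/mol, and four of five run from -2.4 kcal/mol to -1.7 kcal/mol. What to try on a further reaction of the class: take off 2.0 kcal/mol, allow a margin of 0.4 kcal/mol; at least four cases in five stayed inside that. 27.5 kcal/mol less 2.0 kcal/mol leaves 25.5 kcal/mol; computed: 25.8 kcal/mol; the gap, 0.3 kcal/mol, lies inside the margin.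

How often such an estimate holds was counted on some computed cases of the class; for further cases it may hold less often.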